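Bonds to make in `COC(=O)[N+:1](=[O:8])[O-:9].COC(=O)[CH:3]=[CH2:2]>>COC(=O)[N:1]1[O:8][CH2:2][C@H:3](C(=O)OC)[O:9]1`: O8-C2 and O9-C3. Nothing breaks outright, but O8-N1 drops to a single bond and C2-C3 drops to a single bond, while N1-O9 is drawn single on both sides. Note to self: read the labels slowly here. The left partner is a nitro group sitting directly on the carbonyl carbon of a methyl ester, so N1 carries the methoxycarbonyl group along with O8 and O9. As drawn, N1 has a formal plus charge, O9 has a formal minus charge, and O8 is the doubly bonded oxygen. The right partner is methyl acrylate, with C3 as the alkene carbon holding the ester group and C2 as the methylene end. So the three atoms O8, N1 and O9 of the nitro group meet the two atoms C2 and C3 of the alkene. Tracing the connections: O8 goes onto the methylene end C2, and O9 goes onto C3, the carbon with the ester. Bookkeeping: two double bonds go in, N1 to O8 and C2 to C3, and two new single bonds come out.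

Now walk round the product as drawn: N1, O8, C2, C3, O9 and back to N1, a ring of five atoms. Both ring oxygens are bound to N1, and the methoxycarbonyl group on N1 stands outside the ring. The formal charges are gone: N1 has three single bonds, O9 has two, and the product as drawn is neutral throughout. C3 holds O9, C2, the ester group and a hydrogen, and it carries the one stereo mark in the drawing.

This is one reaction step, with O8-C2 and O9-C3 forming in the same step. At the saddle point the reacting atoms form a ring of five atoms, and the shape is exo, with a carbonyl group s-cis to the reacting double bond beside it. How high is that saddle point?

Energies are electronic, at B3LYP-D3(BJ)/def2-SVP; the barrier is counted from the complex of the two partners; each number in a solvent rests on single points at the gas-phase geometries and is set against the gas phase; 0.5 kcal/mol or less counts as about the same. The calculation finds a barrier of 27.6 kcal/mol in the gas phase for this step. In acetonitrile the conductor-like model lowers the barrier by 0.8 kcal/mol and SMD lowers it by 1.0 kcal/mol. The ester group on C3 and the methoxycarbonyl group on N1 lie outside the reacting atoms. In toluene the conductor-like model lowers the barrier by 0.5 kcal/mol and SMD lowers it by 0.4 kcal/mol: both count as about the same as in the gas phase. Both methyl ester groups are drawn unchanged from reactants to product. Between the two solvents in the conductor-like model the barrier differs by 0.3 kcal/mol, which counts as about the same. The charges are IAO charges. The labelled atoms as drawn are N1, O8 and O9 of the nitro group and C2 and C3 of the alkene; at them O8-C2 and O9-C3 form, O8-N1 and C2-C3 drop to a single bond, and N1-O9 is drawn single on both sides. Signs aside, the labelled atoms bear 0.37 e less charge at the transition state than at the reactant end of the path. Of every 100 steps computed alike whose labelled atoms bear over 0.10 e less charge, signs aside, at the transition state, acetonitrile in the conductor-like model lowers the barrier in 31, leaves it about the same in 35 and raises it in 34: this step is one of the 31 with the lower barrier; in SMD acetonitrile lowers this step's barrier.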